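A: Start at the reactant end, with `[H]/[N:3]=[CH:9]/[C:4](C)(C#C)[C:8](C)=O`. C4 is bonded to four carbons: a methyl carbon, the nearer carbon of the ethynyl group, C8 and C9. C8 is the carbonyl carbon of an acetyl group. C9 is double-bonded to N3, and N3 carries one hydrogen.

B: And where does the drawing go from there?

A: The reaction is `[H]/[N:3]=[CH:9]/[C:4](C)(C#C)[C:8](C)=O>>C#C/[C:4](C)=[CH:9]\[NH:3][C:8](C)=O`.

B: Read that bond by bond.

A: N3-C8 forms. C8-C4 breaks. C4-C9 rises to a double bond. N3-C9 drops to a single bond.

B: What stays as it was?

A: As drawn, C8 keeps its double bond to oxygen and its methyl group. C4 keeps its methyl group and the ethynyl group, and the triple bond is there on both sides. N3 keeps its hydrogen, and C9 keeps its own.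

B: So the acetyl group leaves C4 and arrives at N3, an atom two bonds away. What do the reacting atoms make at the transition state?

A: N3, C9, C4 and C8 form a ring of four atoms.

B: Then I have four questions. Does the path pass through anything on the way, or is it a single climb? How high is the transition state? Where does it lie? And do N3-C8 and C8-C4 change together or one after the other?

A: Conventions come next. Unless something else is named, an energy here is an electronic energy at B3LYP-D3(BJ)/def2-SVP in the gas phase, and a barrier is counted from the minimum at the reactant end of the path. Alongside that, bond orders are Wiberg bond orders in the IAO basis.

B: Agreed. What does the path look like as a whole?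

A: The path runs in one stage.

B: How high is the saddle point?

A: The calculation finds a barrier of 43.5 kcal/mol in electronic energy above the minimum at the reactant end of the path at B3LYP-D3(BJ)/def2-SVP in the gas phase. Beside it stands a barrier of 50.4 kcal/mol in electronic energy above the minimum at the reactant end of the path at ωB97M-V/def2-TZVP//B3LYP-D3(BJ)/def2-SVP in the gas phase.

B: And where on the path does it lie?

A: The transition state comes at 34% of the stretch of the path in which the bonds change. Judged by how far the bond changes have come, the transition state is late.

B: Now N3-C8 and C8-C4. Which of them has come further at that saddle point?

A: C8-C4 and N3-C8 are about equally far along at the transition state. Bond by bond, N3-C8 is half changed at 28% of the stretch of the path in which the bonds change, and C8-C4 is half changed at 28% of that stretch.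

B: Next, look at C8 on the other side of the saddle point. Where does it stand between N3 and C4?

A: 51% into the stretch of the path in which the bonds change, the electronic energy at B3LYP-D3(BJ)/def2-SVP in the gas phase stands at 29.6 kcal/mol above the minimum at the reactant end of the path; N3-C8 is 1.48 Å long (bond order 0.91), C8-C4 is 2.55 Å long (0.06).

B: Then the same two distances at the close of the stretch?

A: 100% into that stretch the energy stands at 2.6 kcal/mol; N3-C8 is 1.44 Å long (bond order 1.01), C8-C4 is 2.92 Å long (0.02). The point at 100% of that stretch is not the path's end: its energy stands 28.0 kcal/mol above the minimum at the product end of the path. The calculation gives a reaction energy of -25.4 kcal/mol in electronic energy between the minima at the two ends of the path at B3LYP-D3(BJ)/def2-SVP in the gas phase.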